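`O=[c:5]1[o:7][c:6](-c2ccc(C3CCC3)s2)[n:9][s:8]1`

Two groups stand on the five-membered ring of the reactant: a carbonyl oxygen on C5 and, on C6, a thiophene joined through the ring carbon next to its sulfur, with a cyclobutyl group on the carbon at the other side of that sulfur. The step is drawn as `O=[c:5]1[o:7][c:6](-c2ccc(C3CCC3)s2)[n:9][s:8]1>>O=[C:5]=[O:7].c1cc([C:6]#[N+:9][S-:8])sc1C1CCC1`.

As drawn, from left to right, this step is a loss of carbon dioxide from a 1,3,4-oxathiazol-2-one to a nitrile sulfide.

The ring of the reactant runs from C5 through O7, C6, N9 and S8 back to C5. C5 is a carbonyl carbon held between the ring atoms O7 and S8, and C6 is bonded to O7 and N9. The product side holds two separate molecules. One is carbon dioxide, built from C5, O7 and the carbonyl oxygen. The other is the nitrile sulfide, an open chain of C6, N9 and S8 with a formal positive charge on N9 and a formal negative charge on S8. Two bonds break, C6-O7 and S8-C5, and the ring opens at both places. No bond forms between atoms that stand apart in the reactant. O7 leaves C6 and is bonded to C5 alone; S8 leaves C5 and is bonded to N9 alone, as the terminal atom of the chain. C5-O7 rises to a double bond. C6-N9 is drawn as a double bond in the ring and as a triple bond in the nitrile sulfide.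

Both levels are run on one set of geometries, from B3LYP-D3(BJ)/def2-SVP; a reaction energy is the difference between the separate, relaxed molecules of the two sides; electronic energies in the gas phase are used throughout. This step's reaction energy reads 13.3 kcal/mol at B3LYP-D3(BJ)/def2-SVP and 21.9 kcal/mol at ωB97M-V/def2-TZVP; the shift is +8.6 kcal/mol. For this class (261 counted steps), the median shift is +7.5 kcal/mol and eight of ten fall between +6.1 kcal/mol and +9.0 kcal/mol; this step is among those counted and lies inside that span. On a further step of the class, add 7.5 kcal/mol to the value at B3LYP-D3(BJ)/def2-SVP, and the result estimates that step's reaction energy at ωB97M-V/def2-TZVP, usually to within 1.5 kcal/mol (how far that span reaches from its median); such a margin covers the move from one level to the other and says nothing of the error left at the second. Applied to this step, the rule turns 13.3 kcal/mol into 20.8 kcal/mol (plus 7.5 kcal/mol); the calculation at ωB97M-V/def2-TZVP has 21.9 kcal/mol; the difference, 1.1 kcal/mol, is inside the margin.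

How often such an estimate holds was counted on some computed cases of the class; for further cases it may hold less often.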